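`CO[c:8]1o[cH:1][cH:6][cH:5]1.O=C[C:9](F)=[CH2:7]`

Student: How high is the barrier when these two molecules close up to the oxygen-bridged bicycle, and what does the saddle point look like?

Tutor: Let us begin where somebody begins who has only the drawings. The forecaster thought at once of a cycloaddition in which both new carbon-carbon bonds would be made in a single step. It reasoned that the five-membered ring would have to give up its conjugation, and it expected this to be the main price at the saddle point. The forecaster reasoned that the methoxy group on C8 would push electron density toward C1, and that the aldehyde group would make C7 the electrophilic carbon. The best pairing, it thought, would join C1 to C7, so the pairing drawn here should leave that charge matching unused. From both points the forecaster expected a barrier toward the upper end of what it thought usual for cycloadditions. For the geometry, the forecaster argued that C7 is an open methylene end and that the methoxy group on C8 could support positive character, so C8-C7 should be the tighter contact. It expected C1-C9 to stay the longer contact, since it thought of C9 as carrying both fluorine and the aldehyde group. The saddle point itself should lie midway along the path, in the forecaster's view.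

Now the names, so that we speak of the same things: partner A is `CO[c:8]1[cH:5][cH:6][cH:1]o1`, which bears C1, C5, C6 and C8, and partner B is `[CH2:7]=[C:9](F)C=O`, which bears C7 and C9. As drawn, C8-C7 forms and C1-C9 forms, and the reacting atoms make a ring of six at an exo transition state, with the aldehyde carbonyl group s-cis to the C7-C9 double bond.

Take the geometry to start with. The optimised saddle point has C8-C7 measuring 1.96 Å at the transition state. For that bond, the forecast of 2.15 Å for C8-C7 was 0.19 Å too long. The other contact appears as C1-C9 measuring 2.32 Å. The forecast of 2.38 Å for C1-C9 was 0.06 Å too long, which counts as a hit.

How far have the bonds come at this point? A word on definitions is needed here: charges are IAO charges and bond orders are Wiberg bond orders in the IAO basis, at B3LYP-D3(BJ)/def2-SVP. By that count, C8-C7 has made 54% of its change in bond order at the transition state, while C1-C9 has made 32% of its change in bond order. Averaging is done for us: on average the two forming bonds stand at 43% of their change in bond order. As to where the saddle point lies, the blind forecast that the transition state would be central holds: this is a central transition state.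

Only now do we need energies, and their convention comes with them: energies are given in free energy (low modes after Grimme, 1 M) at ωB97M-V/def2-TZVP//B3LYP-D3(BJ)/def2-SVP in the gas phase, unless something else is named, and a barrier is counted from the separated molecules. It helps to see what the climb is made of: the 23.5 kcal/mol of electronic energy to distort partner A, the 13.5 kcal/mol of electronic energy to distort partner B and the electronic interaction energy of -24.6 kcal/mol between them add up to the barrier of 12.4 kcal/mol in electronic energy above the separated molecules at B3LYP-D3(BJ)/def2-SVP in the gas phase. The answer to your opening question is a 29.6 kcal/mol barrier in free energy (low modes after Grimme, 1 M) above the separated molecules at ωB97M-V/def2-TZVP//B3LYP-D3(BJ)/def2-SVP in the gas phase. Set beside it, the blind forecast of 29.0 kcal/mol for the barrier in free energy (low modes after Grimme, 1 M) above the separated molecules at ωB97M-V/def2-TZVP//B3LYP-D3(BJ)/def2-SVP in the gas phase was 0.6 kcal/mol too low, which counts as a hit.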